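Which bonds have to be made and broken in `C/[CH:3]=[CH:8]/[CH:4]=[CH2:6].C=C[CH:7]=[O:1]>>C=C[C@@H:7]1[C@@H:3](C)[CH:8]=[CH:4][CH2:6][O:1]1`, and what does the calculation give for the barrier of this step?

The step drawn here, read from left to right, is a hetero-Diels-Alder reaction of a diene with a heterodienophile.

Two bonds form: C3-C7 and C6-O1. Four bonds change order as drawn: C3-C8, C4-C6 and C7-O1 each drop to a single bond, and C8-C4 rises to a double bond. No bond is drawn as breaking outright.

The diene is `C/[CH:3]=[CH:8]/[CH:4]=[CH2:6]`, an open chain of five carbons with its two double bonds joined through C8-C4. It supplies four reacting atoms, in chain order C3, C8, C4 and C6. C3 is one end of this unit and carries one hydrogen and a methyl group. C6 is the other end, a methylene end with two hydrogens and no substituent. C8 and C4 each carry one hydrogen.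

The heterodienophile is `C=C[CH:7]=[O:1]`, an aldehyde that supplies two reacting atoms, C7 and O1. C7 carries one hydrogen and a vinyl group, and O1 carries no other atom. The carbons of the vinyl group and the methyl carbon bear no label, and none of their bonds stands among those that change. Neither molecule carries a formal charge.

C3-C7 therefore joins the methyl-bearing end of the diene to the aldehyde carbon, and C6-O1 joins the methylene end to the aldehyde oxygen. At the saddle point the reacting atoms form a ring of six atoms, and the transition state is exo.

The product is `C=C[C@@H:7]1[C@@H:3](C)[CH:8]=[CH:4][CH2:6][O:1]1`, a six-membered ring with O1 as its one heteroatom. C7 and C3 are neighbouring stereocentres as drawn, C7 bearing the vinyl group and C3 the methyl group.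

Both barriers are electronic energies in the gas phase, counted from the separated molecules, on geometries from B3LYP-D3(BJ)/def2-SVP.

From M06-2X/def2-TZVP to ωB97M-V/def2-TZVP this step's barrier goes from 27.4 kcal/mol to 28.6 kcal/mol: by +1.2 kcal/mol.

Among the 638 steps of its class computed alike the median move is -0.2 kcal/mol; between -1.2 kcal/mol and +0.8 kcal/mol lie eight of ten: this step lies over the upper end of that span.

A small median move, -0.2 kcal/mol: on a next step of this class computed alike allow for 1.0 kcal/mol around the barrier at M06-2X/def2-TZVP with the median added: so near the sum came to the barrier at ωB97M-V/def2-TZVP in eight of ten or more of these steps.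

On this step itself 27.4 kcal/mol with the median added gives 27.2 kcal/mol, 1.4 kcal/mol from the 28.6 kcal/mol at ωB97M-V/def2-TZVP: outside that allowance.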